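`Oc1ccc([C:6]([S:3][CH2:8][CH:5]=[CH2:7])=[CH2:2])cc1`

Two bonds carry the skeletal change in this rearrangement: C2-C7 forms and S3-C8 breaks. In the starting sulfide `Oc1ccc([C:6]([S:3][CH2:8][CH:5]=[CH2:7])=[CH2:2])cc1`, S3 joins the allyl carbon C8 to the vinyl carbon C6, which also bears the hydroxyphenyl ring and the terminal methylene C2. Written out with its labels, the reaction is `Oc1ccc([C:6]([S:3][CH2:8][CH:5]=[CH2:7])=[CH2:2])cc1>>Oc1ccc([C:6](=[S:3])[CH2:2][CH2:7][CH:5]=[CH2:8])cc1`. Around the two skeletal events the drawn double bonds shift. C6-S3 rises to a double bond, and C8-C5 rises to a double bond. C2-C6 drops to a single bond, and C5-C7 drops to a single bond. The product `C=CCCC(=S)c1ccc(O)cc1` is a thioketone with a butenyl chain.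

The six reacting atoms C2, C6, S3, C8, C5 and C7 close a ring of six atoms at the transition state, and the calculation locates two shapes for that ring, one named chair and one named boat. The bonds that change are identical in both, and so are reactant and product. The fork is a matter of shape alone, and several questions stay open. How far have the forming and the breaking bond come at each saddle point? How evenly do the six bond changes proceed? How high is each barrier from the common reactant?

A word on definitions is needed before these questions are taken up: charges are IAO charges and bond orders are Wiberg bond orders in the IAO basis, at B3LYP-D3(BJ)/def2-SVP. On the position of the saddle points along the reaction coordinate, the transition state is central in both paths. For the chair member, the relation between the two skeletal bonds can be stated directly: S3-C8 and C2-C7 are about equally far along at the chair transition state.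

A good deal is shared between the two saddle points, and the two paths are about the same in the mean share of their change in bond order that the two forming and breaking bonds have made, the charge on C2, the charge on C8 and the charge on C7, all at the transition state. What remains to discuss is what differs. The evenness of the six bond changes is one such quantity: the synchronicity at the boat transition state, 0.83, is smaller than that at the chair transition state, 0.97. The sulfur atom is the other, and here the charge on S3 at the chair transition state, -0.04 e, is more positive than that at the boat transition state, -0.07 e. These two descriptors stand beside the energies that come next, and nothing is claimed here about a link between them.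

Turning to energies, the convention is this: barriers are counted from the reactant at its lowest located minimum; unless something else is named they are given in electronic energy, in the gas phase, at ωB97M-V/def2-TZVP//B3LYP-D3(BJ)/def2-SVP. Both paths link the same two minima. As a check of the bookkeeping, the reaction energy in electronic energy between the separate, relaxed molecules of the two sides at ωB97M-V/def2-TZVP//B3LYP-D3(BJ)/def2-SVP in the gas phase on the boat path, -3.5 kcal/mol, and that on the chair path, -3.5 kcal/mol, are about the same. The barriers come next. For the geometries' own treatment, the barrier in electronic energy above the reactant at its lowest located minimum at B3LYP-D3(BJ)/def2-SVP in the gas phase on the boat path, 23.7 kcal/mol, is higher than that on the chair path, 18.9 kcal/mol. With the single-point energies, going from the boat path to the chair path lowers the barrier in electronic energy above the reactant at its lowest located minimum at ωB97M-V/def2-TZVP//B3LYP-D3(BJ)/def2-SVP in the gas phase by 6.0 kcal/mol, from 31.8 kcal/mol to 25.8 kcal/mol. The reader can set the two pairs of barriers next to each other and see how the gap depends on the treatment. What has been compared is limited to two located saddle points in an isolated molecule, in electronic energy only. Within that scope, the chair path is favoured over the boat path, of the paths computed.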